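`C[B:9](C)[CH2:2][C:4](c1ccccc1)=[O:5]`

What changes along with the barrier when the group on C4 is swapped in this shift of boron from carbon to oxygen?

The drawings are the place to start. In every member, C2 is a methylene carbon bonded to B9, and B9 carries two methyl groups. C2 is also bonded to C4, C4 is double-bonded to O5, and C4 bears the group that varies. That group sits on the carbon joining C2 and O5, and it is bonded directly to neither of those two atoms nor to B9.

Take the phenyl member as a model: `C[B:9](C)[CH2:2][C:4](c1ccccc1)=[O:5]>>C[B:9](C)[O:5][C:4](c1ccccc1)=[CH2:2]`. Read from left to right, the drawing names the bonds at stake in all ten members. B9-O5 forms and B9-C2 breaks. C2-C4 rises to a double bond and C4-O5 drops to a single bond. The boron keeps its two methyl groups and ends up on oxygen, and C2 ends up as a terminal methylene.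

Now for what differs. As drawn, the ten groups on C4 fall into three sets. Two members carry a saturated carbon with hydrogen on it: the methyl member `C[B:9](C)[CH2:2][C:4](C)=[O:5]` and the cyclopropyl member `C[B:9](C)[CH2:2][C:4](=[O:5])C1CC1`. One, the trifluoromethyl member `C[B:9](C)[CH2:2][C:4](=[O:5])C(F)(F)F`, has on C4 a carbon bearing three fluorines. The other seven carry a benzene ring on C4.

Within that third set, the phenyl member has a bare ring. The 4-acetylphenyl, 4-(trifluoromethyl)phenyl and 4-methoxyphenyl members each have one group on the ring carbon opposite the attachment point. The 2-methoxyphenyl member has its methoxy group on a ring carbon right beside the attachment point. The 3,5-difluorophenyl member has fluorines on the two ring carbons that flank the opposite position, and the pentafluorophenyl member has fluorine on all five free ring carbons, the two beside the attachment point among them.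

That leaves three questions. How high is the barrier in each set? Does the place of a ring group count? And which quantity changes from member to member along with the barrier?

For the energies that come next, energies are given in electronic energy at ωB97M-V/def2-TZVP//B3LYP-D3(BJ)/def2-SVP in the gas phase, unless something else is named, and a barrier is counted from the reactant at its lowest located minimum.

Set the bare ring beside the group with three fluorines: the barrier in electronic energy above the reactant at its lowest located minimum at ωB97M-V/def2-TZVP//B3LYP-D3(BJ)/def2-SVP in the gas phase for the trifluoromethyl member, 15.5 kcal/mol, is higher than that for the phenyl member, 8.1 kcal/mol. With a saturated carbon on C4, the calculation gives a barrier of 8.4 kcal/mol in electronic energy above the reactant at its lowest located minimum at ωB97M-V/def2-TZVP//B3LYP-D3(BJ)/def2-SVP in the gas phase for the methyl member. The cyclopropyl ring on C4 brings a barrier of 9.4 kcal/mol in electronic energy above the reactant at its lowest located minimum at ωB97M-V/def2-TZVP//B3LYP-D3(BJ)/def2-SVP in the gas phase for the cyclopropyl member.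

What of the two rings with one methoxy group, where only its place differs? The barrier in electronic energy above the reactant at its lowest located minimum at ωB97M-V/def2-TZVP//B3LYP-D3(BJ)/def2-SVP in the gas phase for the 2-methoxyphenyl member, 12.0 kcal/mol, is higher than that for the 4-methoxyphenyl member, 7.5 kcal/mol. Among the rings with fluorine directly on them, the barrier in electronic energy above the reactant at its lowest located minimum at ωB97M-V/def2-TZVP//B3LYP-D3(BJ)/def2-SVP in the gas phase for the 3,5-difluorophenyl member, 9.3 kcal/mol, is lower than that for the pentafluorophenyl member, 11.5 kcal/mol. Between the two remaining rings, the barrier in electronic energy above the reactant at its lowest located minimum at ωB97M-V/def2-TZVP//B3LYP-D3(BJ)/def2-SVP in the gas phase for the 4-acetylphenyl member, 8.7 kcal/mol, and that for the 4-(trifluoromethyl)phenyl member, 8.9 kcal/mol, are about the same. Over all ten members, the calculation finds a range of 8.0 kcal/mol between the lowest and the highest value of the barrier in electronic energy above the reactant at its lowest located minimum at ωB97M-V/def2-TZVP//B3LYP-D3(BJ)/def2-SVP in the gas phase in the series.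

Take the reaction energy as the next quantity. For the group with three fluorines, the calculation arrives at a reaction energy for the trifluoromethyl member of -18.8 kcal/mol in electronic energy between the separate, relaxed molecules of the two sides at ωB97M-V/def2-TZVP//B3LYP-D3(BJ)/def2-SVP in the gas phase. The ring with its methoxy group opposite the attachment point comes with a reaction energy for the 4-methoxyphenyl member of -14.8 kcal/mol in electronic energy between the separate, relaxed molecules of the two sides at ωB97M-V/def2-TZVP//B3LYP-D3(BJ)/def2-SVP in the gas phase. With the methoxy group beside the attachment point, the computed value is a reaction energy for the 2-methoxyphenyl member of -11.6 kcal/mol in electronic energy between the separate, relaxed molecules of the two sides at ωB97M-V/def2-TZVP//B3LYP-D3(BJ)/def2-SVP in the gas phase.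

Does the reaction energy go along with the barrier here?

Among the ten members, in fifteen of the twenty-two pairs that differ in both, the lower barrier in electronic energy above the reactant at its lowest located minimum at ωB97M-V/def2-TZVP//B3LYP-D3(BJ)/def2-SVP in the gas phase goes with the higher reaction energy between the separate, relaxed molecules of the two sides, in the other seven with the lower: the two do not go one way together; in seven further pairs the barrier differs though the reaction energy does not.

Now to the transition state itself and the two bonds at boron. Charges are IAO charges and bond orders are Wiberg bond orders in the IAO basis, at B3LYP-D3(BJ)/def2-SVP.

Where does the saddle point lie on the path? The transition state is central in all ten members.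

Which of the two bonds at boron has come further? B9-O5 is further along than B9-C2 at the transition state of the trifluoromethyl member. There, B9-O5 stands at 55% of its change in bond order at the transition state of the trifluoromethyl member, while B9-C2 stands at 38% of its change in bond order. Turning to the phenyl member, B9-O5 stands at 59% of its change in bond order at the transition state of the phenyl member, while B9-C2 stands at 44% of its change in bond order. Turning to the pentafluorophenyl member, B9-O5 stands at 61% of its change in bond order at the transition state of the pentafluorophenyl member, while B9-C2 stands at 43% of its change in bond order.

How long is B9-O5 at the transition state in each member? In rising order of the length of B9-O5 at the transition state: the 2-methoxyphenyl member, 1.55 Å, and the 4-methoxyphenyl member, 1.55 Å, and the cyclopropyl member, 1.55 Å, and the phenyl member, 1.56 Å, and the 3,5-difluorophenyl member, 1.57 Å, and the 4-(trifluoromethyl)phenyl member, 1.57 Å, and the 4-acetylphenyl member, 1.57 Å, and the methyl member, 1.57 Å, and the pentafluorophenyl member, 1.57 Å, about the same; the trifluoromethyl member, 1.63 Å.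

One quantity remains: what charge does O5 carry at the transition state? The optimised structures show -0.32 e on O5 at the transition state of the trifluoromethyl member, beside -0.35 e on O5 at the transition state of the pentafluorophenyl member. For the phenyl member, the calculation places -0.37 e on O5 at the transition state of the phenyl member. The two methoxy rings come with -0.38 e on O5 at the transition state of the 4-methoxyphenyl member and -0.38 e on O5 at the transition state of the 2-methoxyphenyl member.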